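Start with the groups around the reacting atoms, as you see them in this drawing: `COC(=O)C[CH-:6][N+:5](C)(C)[CH2:4][CH3:7]>>[CH2:7]=[CH2:4].COC(=O)C[CH2:6][N:5](C)C`. The step drawn here, read from left to right, is an alpha',beta elimination of a free ammonium ylide over five centres, the ylide carbon taking the beta hydrogen, giving an alkene and a tertiary amine. What sits on the ylide carbon C6? You find a formal negative charge, one hydrogen, the nitrogen N5, and a methylene carrying the methyl ester group. And on N5? It has a formal positive charge and holds two methyl groups, C6, and an ethyl group. That ethyl group is joined to N5 through its methylene carbon C4, and its methyl carbon C7 carries H7, the beta hydrogen. Which bonds change? The H7-C7 bond breaks and the H7-C6 bond forms. The C4-N5 bond breaks in the same step. What comes out? Two molecules do. C7-C4 rises to a double bond, and that molecule is ethene, `[CH2:7]=[CH2:4]`. The other is the amine `COC(=O)C[CH2:6][N:5](C)C`: N5 carries no charge, and C6, uncharged as well, is a methylene bearing H7. Geometries from B3LYP-D3(BJ)/def2-SVP; on them electronic energies in the gas phase, barriers from the reactant at its lowest located minimum. +1.6 kcal/mol: by so much this step's barrier moves from B3LYP-D3(BJ)/def2-SVP, 9.2 kcal/mol, to B3LYP-D3(BJ)/def2-TZVP, 10.8 kcal/mol. In its class 35 steps are computed alike, median move +0.9 kcal/mol; eight of ten are found in the span from +0.4 kcal/mol to +1.4 kcal/mol: this step lies over the upper end of that span. What carries over to a next step computed alike is the barrier at B3LYP-D3(BJ)/def2-SVP plus the class's median, with an allowance of 0.5 kcal/mol, as an estimate of the barrier at B3LYP-D3(BJ)/def2-TZVP: in eight of ten cases or more a counted step stayed within the allowance. Taken as it is, this step's barrier at B3LYP-D3(BJ)/def2-SVP misses the one at B3LYP-D3(BJ)/def2-TZVP by 1.6 kcal/mol; with the median added it reads 10.1 kcal/mol and misses by 0.7 kcal/mol: outside the allowance. This step is one of the 35 steps counted.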